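`CC(C)(C)[n:9]1[n:8][cH:6][n:7][n:4]1>>CC(C)(C)[N-:9][N+:8]#[CH:6].[N:7]#[N:4]`

`COc1ccc(-[n:9]2[n:8][cH:6][n:7][n:4]2)cc1>>COc1ccc([N-:9][N+:8]#[CH:6])cc1.[N:7]#[N:4]`

Each of the two reactions drawn here, read from left to right, is a loss of dinitrogen from a 2-substituted tetrazole to a nitrile imine.

Both reactions start from the same tetrazole ring, a five-membered ring of four nitrogen atoms and one carbon atom, joined in the sequence N9, N8, C6, N7, N4 and closed by a bond from N4 back to N9. C6 carries the one hydrogen of the ring, and N9 carries the substituent. In both reactions the bonds C6-N7 and N9-N4 break, and no bond forms between atoms that were unconnected. The ring opens into two fragments. N4 and N7 leave as a molecule of dinitrogen, joined by a triple bond. The chain C6, N8, N9 remains as the nitrile imine, with a triple bond between C6 and N8, a formal positive charge on N8 and a formal negative charge on N9; C6 keeps its hydrogen. The one group changed is the substituent on N9. The tert-butyl member has a tert-butyl group bound there through its quaternary carbon. The 4-methoxyphenyl member has a benzene ring bound there, with a methoxy group at the ring position opposite the attachment to N9. This group sits directly on a reacting atom: the bond N9-N4 is lost, and N9 stays bonded to N8. The group stays on N9 in the nitrile imine of each member.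

The zero of both barriers is the reactant at its lowest located minimum; the geometries come from the gas phase for both media; every barrier below is an electronic energy at B3LYP-D3(BJ)/def2-SVP; at 1.0 kcal/mol or less a gap counts as too close to call.

For the tert-butyl member the barrier in the gas phase is 45.5 kcal/mol, for the 4-methoxyphenyl member it is 41.2 kcal/mol: the 4-methoxyphenyl member has the lower barrier, by 4.3 kcal/mol.

The tert-butyl member's barrier stands at 47.2 kcal/mol and the 4-methoxyphenyl member's at 42.3 kcal/mol in a conductor-like polarizable continuum model of toluene, a gap of 4.9 kcal/mol with the 4-methoxyphenyl member as the lower.

With the change of medium the tert-butyl member's barrier moves by +1.7 kcal/mol and the 4-methoxyphenyl member's by +1.1 kcal/mol; the gap, the 4-methoxyphenyl member's barrier less the tert-butyl member's, goes from -4.3 kcal/mol to -4.9 kcal/mol: a move of 0.6 kcal/mol.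

With 46 pairs of 46 reactions of this class counted, 1.7 kcal/mol is the median size of a barrier's move and 0.2 kcal/mol that of a gap's; eight of ten gaps move by 0.7 kcal/mol or less; among the 30 pairs with a called gap in the gas phase the order is the same in the conductor-like model of toluene for 27, the other way round for none and too close to call for 3; the count takes in this pair too.

For a further pair of this class, the estimate of the gap in the conductor-like model of toluene is the gap in the gas phase, to within 0.7 kcal/mol in eight cases of ten; against a gap's 0.2 kcal/mol, a barrier's own median move is 1.7 kcal/mol: twice as much or more; what is counted is what the change of medium does to a pair's gap, not the error of the continuum model.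

For this pair the gap's move is 0.6 kcal/mol: within the 0.7 kcal/mol that covers eight cases of ten; the pair's order holds: the 4-methoxyphenyl member has the lower barrier in the gas phase and in the conductor-like model of toluene.

How often such an estimate holds was counted on some computed cases of the class; for further cases it may hold less often.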